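`FC(F)(F)c1cccc([N:1]=[N+:7]=[N-:5])c1.CS(=O)(=O)[C:4]#[N:8]`

Look for two new bonds, N1-C4 and N5-N8, in the reaction as drawn: `FC(F)(F)c1cccc([N:1]=[N+:7]=[N-:5])c1.CS(=O)(=O)[C:4]#[N:8]>>CS(=O)(=O)[c:4]1[n:1](-c2cccc(C(F)(F)F)c2)[n:7][n:5][n:8]1`. As drawn, from left to right, this step is a 1,3-dipolar cycloaddition of an organic azide to a cyano group.

Start with the left-hand molecule. What is it? An aryl azide: a benzene ring carries a chain of three nitrogens at one carbon and a trifluoromethyl group at the meta position. N1 is the nitrogen attached to the benzene ring, N7 is the middle nitrogen with the formal positive charge, and N5 is the terminal nitrogen with the formal negative charge. And the partner? A methyl group and two oxygens sit on a sulfur, and the same sulfur carries C4, the carbon of the cyano group, joined to N8 by a triple bond. Where does each end of the chain go? N1 bonds to C4, and N5 bonds to N8. Is anything lost? No atom leaves; the two molecules become one. The new ring has five members, C4, N1, N7, N5 and N8, which makes it a tetrazole with one carbon and four nitrogens. C4-N8, the triple bond of the cyano group, is a ring bond in the product. In that product N1 holds the aryl ring as its substituent, and C4 holds the sulfur of the methylsulfonyl group outside the ring. The drawn product carries no formal charges.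

Every barrier is taken from the separated molecules; a solvent model enters by single points alone, on the geometries optimised in the gas phase; the level is B3LYP-D3(BJ)/def2-SVP throughout, and the kind of energy is electronic. For this step a barrier of 11.5 kcal/mol in a conductor-like polarizable continuum model of acetonitrile stands beside one of 9.6 kcal/mol in the SMD (solvation model based on density) continuum model of acetonitrile; the shift with the change of model is -1.9 kcal/mol. Looking at all 31 counted steps of this class, the shift of the barrier has -1.6 kcal/mol as its median and -1.9 kcal/mol to -1.2 kcal/mol as the span of eight in ten; this step belongs to those counted and lies at the lower edge of that span. Should a further step of the class come up, the barrier in the SMD model of acetonitrile is estimated as the one in the conductor-like model of acetonitrile less 1.6 kcal/mol, the margin being 0.4 kcal/mol, the farthest that the span runs from its median; the margin tells how well the one model's barrier can stand in for the other's, nothing on either model's accuracy. This step's barrier by the rule is 11.5 kcal/mol less 1.6 kcal/mol, which is 9.9 kcal/mol, and the calculation in the SMD model of acetonitrile has 9.6 kcal/mol, and that leaves 0.3 kcal/mol, inside the margin; with nothing taken off the gap would be 1.9 kcal/mol. On the same geometries the more reliable ωB97M-V/def2-TZVP puts this step's gas-phase barrier 8.0 kcal/mol higher than B3LYP-D3(BJ)/def2-SVP does.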